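Read from the reaction as drawn, `[CH2:9]=[N+:2]=[N-:8].CC[C:4](C(=O)OC)=[CH2:3]>>CC[C@:4]1(C(=O)OC)[CH2:9][N:2]=[N:8][CH2:3]1`, two bonds have to be made: C9-C4 forms and N8-C3 forms. Neither partner loses a bond entirely. What gives way are two double bonds: C9-N2 drops to a single bond and C4-C3 drops to a single bond.

One partner, `[CH2:9]=[N+:2]=[N-:8]`, is diazomethane, a chain of three heavy atoms in the sequence C9, N2, N8. C9 carries two hydrogens, the middle atom N2 bears a formal positive charge, and the terminal atom N8 bears a formal negative charge. The other partner, `[CH2:3]=[C:4](CC)C(=O)OC`, is an alkene. Its C3 is a terminal methylene, and its C4 carries an ethyl group and a methyl ester group. The new bonds therefore use the two ends of the chain and the two alkene carbons. The pairing is read from the product as drawn: C9 joins the substituted carbon C4, and N8 joins the methylene carbon C3.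

N2-N8 is drawn as a double bond on both sides of the arrow. The formal charges on N2 and N8 are absent from the product, `CC[C:4]1(C(=O)OC)[CH2:9][N:2]=[N:8][CH2:3]1`. That product holds a five-membered ring of C4, C9, N2, N8 and C3. C4 now has four carbon neighbours: the ethyl group, the ester carbon, C9 and C3. C9 and C3 are both ring methylene carbons, each with one nitrogen neighbour. Neither the ethyl group nor the ester group has a bond among those that change.

C9-C4 and N8-C3 form in the same step, through one transition state. At that saddle point the reacting atoms form a ring of five atoms, and the ester carbonyl group is s-cis to the reacting C4-C3 double bond.

Each number in a solvent rests on single points at the gas-phase geometries, in electronic energy at B3LYP-D3(BJ)/def2-SVP, and is set against the gas phase; the barrier is counted from the complex of the two partners; up to 0.5 kcal/mol counts as about the same. For this step the calculation gives a barrier of 16.4 kcal/mol in the gas phase. Acetonitrile lowers the barrier by 1.4 kcal/mol in the conductor-like model and lowers it by 1.9 kcal/mol in SMD. Toluene lowers the barrier by 0.7 kcal/mol in the conductor-like model and lowers it by 1.0 kcal/mol in SMD. Acetonitrile leaves the barrier 0.7 kcal/mol below where toluene leaves it, both in the conductor-like model. The ester carbon stays bonded to C4 on both sides of the arrow. By charge is meant the IAO charge. The labelled atoms are C9, N2 and N8 of the diazomethane chain and C3 and C4 of the alkene; at them C9-C4 and N8-C3 form, C9-N2 and C4-C3 drop to single bonds, and N2-N8 is drawn double on both sides. Signs aside, the labelled atoms bear 0.28 e less charge at the transition state than at the reactant end of the path. In every 100 steps computed alike whose labelled atoms bear over 0.10 e less charge, signs aside, at the transition state, acetonitrile in the conductor-like model lowers the barrier in 31, raises it in 33 and leaves it about the same in 36: this step belongs to the 31 with the lower barrier; in SMD acetonitrile lowers this step's barrier.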